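`Fc1c(F)c(F)c(C[C:4]#[CH:9])c(F)c1F.Cl[B:2](Cl)[Cl:7]>>Fc1c(F)c(F)c(C/[C:4](=[CH:9]/[B:2](Cl)Cl)[Cl:7])c(F)c1F`

`Brc1ccc(C[C:4]#[CH:9])cc1.Cl[B:2](Cl)[Cl:7]>>Cl[B:2](Cl)/[CH:9]=[C:4](/Cc1ccc(Br)cc1)[Cl:7]`

Each of the two reactions drawn here, read from left to right, is a haloboration of an alkyne, boron and the halogen adding to one side over four centres.

The single change between the two structures lies in the aromatic ring of the alkyne: the pentafluorophenyl member has a fluorine atom on each of the five free ring positions, and the 4-bromophenyl member has one bromine atom on the ring carbon opposite the side chain, with four hydrogen atoms on the remaining positions. In both members the side chain is a methylene group that joins the ring to C4. C4 is the internal carbon of a terminal alkyne, and C9 is the terminal carbon that carries the hydrogen. The second reactant is boron trichloride in both members: B2 carries three chlorine atoms, one of them labelled Cl7. The bond changes are the same in both reactions. C9-B2 forms, C4-Cl7 forms and B2-Cl7 breaks. C9-C4, a triple bond in the alkyne, is a double bond in the product. The changed group sits further off from the reacting atoms: the methylene carbon stands between the ring and C4, and no ring atom gains or loses a bond. Each product is an alkenyl dichloroborane. C9 carries hydrogen and a boron atom with two chlorine atoms, while C4 carries Cl7 and the methylene group. As drawn, B2 and Cl7 lie on one side of the double bond.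

The zero of both barriers is the separated molecules; all barriers here come from one level, B3LYP-D3(BJ)/def2-SVP, in the gas phase; the geometries come from B3LYP-D3(BJ)/def2-SVP for both kinds of energy, the harmonic frequencies from the same level; two barriers that lie 1.0 kcal/mol or less apart count as too close to call; a free energy here means 298.15 K and an ideal gas at 1 atm for every molecule; the free energy, unlike the electronic energy, counts that two separate molecules give up free motion to reach one saddle point.

The pentafluorophenyl member's barrier stands at 9.1 kcal/mol and the 4-bromophenyl member's at 7.5 kcal/mol in electronic energy: the 4-bromophenyl member has the lower barrier, by 1.6 kcal/mol.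

In free energy one finds a barrier of 21.6 kcal/mol for the pentafluorophenyl member and of 20.1 kcal/mol for the 4-bromophenyl member; the 4-bromophenyl member's is the lower by 1.5 kcal/mol.

The barriers move by +12.5 kcal/mol for the pentafluorophenyl member and by +12.6 kcal/mol for the 4-bromophenyl member between electronic energy and free energy; with its sign, as the 4-bromophenyl member's barrier less the pentafluorophenyl member's, the gap reads -1.6 kcal/mol and then -1.5 kcal/mol: a move of 0.1 kcal/mol.

For the 52 pairs counted in this class, which 61 reactions make up, a single barrier moves by a median of 12.6 kcal/mol, the gap of a pair by a median of 0.5 kcal/mol, signs left aside; eight of ten gaps stay within 1.0 kcal/mol; where the gap is called in electronic energy, in 36 pairs, the order holds in free energy in 34, turns in none and is too close to call in 2; this pair is one of those counted.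

When a further pair of the class is taken up, the estimate of the gap in free energy is the gap in electronic energy, to within 1.0 kcal/mol in eight cases of ten; against a gap's 0.5 kcal/mol, a barrier's own median move is 12.6 kcal/mol: twice as much or more; these numbers are on the change of the kind of energy alone, not on how true the harmonic treatment is.

For this pair the gap's move is 0.1 kcal/mol: within the 1.0 kcal/mol that covers eight cases of ten; the order of the two holds, with the 4-bromophenyl member the lower in electronic energy as in free energy.

How often such an estimate holds was counted on some computed cases of the class; for further cases it may hold less often.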